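In `CC(=O)[CH:4]=[N+:2]=[N-:8].C/[CH:1]=[CH:9]/CO>>CC(=O)[C@H:4]1[N:2]=[N:8][C@H:1](C)[C@H:9]1CO` two bonds have to be made, C4-C9 and N8-C1, and no bond has to be broken outright. The step drawn here, read from left to right, is a 1,3-dipolar cycloaddition of a diazo compound to an alkene.

The molecule on the left is a chain of three carbons with a diazo unit at one end. C4 carries one hydrogen and an acetyl group, and it is doubly bonded to N2. N2 bears the formal positive charge. N8, the end atom, bears the formal negative charge. C4, N2 and N8 thus make a chain of three atoms, and its two end atoms, C4 and N8, are the ones that take up new bonds.

The second molecule is a four-carbon alcohol with a double bond between C1 and C9. C1 carries one hydrogen and a methyl group; C9 carries one hydrogen and a hydroxymethyl group. These two groups are drawn trans across the double bond. The pairing is fixed by the drawing: the carbon with the hydroxymethyl group goes to the diazo carbon, and the carbon with the methyl group goes to the end nitrogen.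

C4-N2 drops to a single bond, and so does C9-C1. N2-N8 is drawn as a double bond on both sides of the arrow. The carbonyl of the acetyl group and the hydroxyl group are drawn unchanged.

The product has a new ring of five atoms, with no formal charges, and C4, C1 and C9 are now drawn as stereocentres. At the saddle point the reacting atoms form a ring of five atoms, and the carbonyl of the acetyl group is s-trans to the C4-N2 bond.

Geometries from B3LYP-D3(BJ)/def2-SVP; on them electronic energies in the gas phase, barriers from the separated molecules. At B3LYP/def2-SVP this step's barrier is 24.0 kcal/mol, at B3LYP-D3(BJ)/def2-SVP 14.8 kcal/mol: a move by -9.2 kcal/mol. Eight of ten of the 633 steps of its class computed alike show a move between -10.2 kcal/mol and -6.8 kcal/mol, with a median of -8.4 kcal/mol: this step lies inside that span. In eight of ten or more of these steps the class's median, added to the barrier at B3LYP/def2-SVP, gave the barrier at B3LYP-D3(BJ)/def2-SVP to within 1.8 kcal/mol: on a next step of the class computed alike allow for that much. Held against this step: the sum, 15.6 kcal/mol, lies 0.8 kcal/mol from the barrier at B3LYP-D3(BJ)/def2-SVP, 14.8 kcal/mol: inside the allowance.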